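I start with the groups on the reacting atoms, and I read them off this drawing: `FC(F)[CH2:9][OH:6].CC(C)OC[CH:8]=[O:2]>>FC(F)[CH:9]=[O:6].CC(C)OC[CH2:8][OH:2]`. C9 carries O6, H9 and a difluoromethyl group. H6 sits on O6. C8 is an aldehyde carbon, double-bonded to O2, and it carries an isopropoxymethyl group. O2 has no hydrogen as drawn.

Now the bonds. H9 leaves C9 for C8. H6 leaves O6 for O2. So H9-C8 and H6-O2 form, and H9-C9 and O6-H6 break. C9-O6 rises to a double bond. C8-O2 drops to a single bond. On the right, C9 is the carbonyl carbon and C8 is the alcohol carbon.

As drawn, from left to right, this step is an uncatalysed transfer of two hydrogens from an alcohol to a carbonyl group.

What would one expect from these structures? The forecaster expected a single transition state and no minimum in between. The forecaster reasoned that the difluoromethyl group would make H9 reluctant to leave C9. The forecaster judged the fluorinated aldehyde to be destabilized, so the exchange should be uphill. The forecaster reasoned that an uphill step should have a late transition state. The forecaster thought that the light proton H6 would lean toward O2 ahead of the hydride, so O6-H6 should change before H9-C9. The forecaster assumed that the fluorines would raise the barrier of an uncatalysed exchange.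

I note those expectations and go to the path. What follows is electronic energy at B3LYP-D3(BJ)/def2-SVP in the gas phase, with each barrier counted from the complex of the two partners, wherever nothing else is named. By bond order is meant the Wiberg bond order in the IAO basis, by charge the IAO charge.

I fix on H9 and H6 now. 1% into the stretch of the path in which the bonds change, the electronic energy at B3LYP-D3(BJ)/def2-SVP in the gas phase stands at 9.9 kcal/mol above the complex of the two partners; H9-C8 is 1.89 Å long (bond order 0.05), H6-O2 is 1.61 Å long (0.11), H9-C9 is 1.11 Å long (0.88), O6-H6 is 0.98 Å long (0.75).

Where does the transition state lie? The transition state comes at 44% of the stretch of the path in which the bonds change. Its position by bond order comes next: the blind forecast that the transition state would be late does not hold: the four forming and breaking bonds have made 53% of their change in bond order at the transition state, on average: by that measure (under 40% early, over 60% late) it is central; where it lies on the way, in per cent of the stretch, is another measure.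

Do the bonds change together or one after the other? The blind forecast that O6-H6 would change before H9-C9 along the path does not hold: along the path O6-H6 and H9-C9 change together. I check the two forming bonds: along the path H6-O2 and H9-C8 change together.

And each hydrogen at the transition state, between its two heavy atoms? At the transition state, H9-C9 and H9-C8 are about equally far along. At the transition state, H6-O2 and O6-H6 are about equally far along.

On the shape of the path, the blind forecast that the path would run in one stage holds: the path runs in one stage.

How high is the barrier? The calculation gives a 37.1 kcal/mol barrier in electronic energy above the complex of the two partners at ωB97M-V/def2-TZVP//B3LYP-D3(BJ)/def2-SVP in the gas phase. The path itself has a 31.7 kcal/mol barrier in electronic energy above the complex of the two partners at B3LYP-D3(BJ)/def2-SVP in the gas phase. The blind forecast of 34.0 kcal/mol for the barrier in electronic energy above the complex of the two partners at B3LYP-D3(BJ)/def2-SVP in the gas phase lies 2.3 kcal/mol over the calculated value.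

I go on along the path and look again at H9 and H6. 51% into the stretch of the path in which the bonds change, the electronic energy at B3LYP-D3(BJ)/def2-SVP in the gas phase stands at 29.7 kcal/mol above the complex of the two partners; H9-C8 is 1.24 Å long (bond order 0.61), H6-O2 is 1.04 Å long (0.62), H9-C9 is 1.46 Å long (0.31), O6-H6 is 1.37 Å long (0.25).

The point at 51% of that stretch is not the path's end: its energy stands 18.0 kcal/mol above the minimum at the product end of the path. Next comes an 11.7 kcal/mol reaction energy in electronic energy between the minima at the two ends of the path at B3LYP-D3(BJ)/def2-SVP in the gas phase.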